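Which bonds have to be made and broken, named by their atom labels, in the step `COC(=O)[N-:2][N+:9](C)=[CH2:3].c1cc([C:6]#[CH:7])ccn1>>COC(=O)[N:2]1[N:9](C)[CH2:3][C:6](c2ccncc2)=[CH:7]1`? The step drawn here, read from left to right, is a 1,3-dipolar cycloaddition of an azomethine imine to an alkyne. Two bonds form, C3-C6 and N2-C7. C3-N9 drops to a single bond, and C6-C7, a triple bond on the left, is a double bond on the right.

Two molecules stand on the left. The first carries formal charges on two neighbouring nitrogen atoms: N2 bears the negative charge and N9 the positive one. N2 also carries a methoxycarbonyl group, bonded through its carbonyl carbon. N9 also carries a methyl group and is doubly bonded to C3, a methylene end with two hydrogens. The second molecule is a six-membered pyridine ring with an ethynyl group on the ring carbon para to the ring nitrogen. C6 is the alkyne carbon bonded to that ring carbon, and C7 is the terminal alkyne carbon with one hydrogen.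

One molecule stands on the right, and it carries no formal charges. It holds a five-membered ring of two nitrogen atoms and three carbon atoms. Read in order, that ring runs N2, N9, C3, C6, C7. C3-C6 joins the methylene end to the alkyne carbon that bears the pyridine ring, and N2-C7 closes the ring at the terminal carbon.

A reaction energy is the difference between the separate, relaxed molecules of the two sides; both levels are run on one set of geometries, from B3LYP-D3(BJ)/def2-SVP; the comparison is of electronic energies in the gas phase. This step's reaction energy reads -67.0 kcal/mol at B3LYP-D3(BJ)/def2-SVP and -64.6 kcal/mol at ωB97M-V/def2-TZVP, a shift of +2.4 kcal/mol. Over 137 counted steps of this class, the shift has its median at +1.7 kcal/mol; +0.7 kcal/mol to +2.8 kcal/mol holds eight of ten; among those counted, this step lies inside that span. For a further step in this class, the reaction energy at ωB97M-V/def2-TZVP is estimated as the one at B3LYP-D3(BJ)/def2-SVP plus 1.7 kcal/mol; 1.1 kcal/mol is the margin, as far as that span reaches from the median; that margin is on the change of level alone. Worked on this step, -67.0 kcal/mol plus 1.7 kcal/mol makes -65.3 kcal/mol; the value computed at ωB97M-V/def2-TZVP is -64.6 kcal/mol; the two values lie 0.7 kcal/mol apart, inside the margin.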